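The cyclopentyl member is drawn as `C1CCC(/[CH:2]=[CH:7]\[CH2:8][O:6][C:3]#[N:1])C1>>C1CCC([C@@H:2]([N:1]=[C:3]=[O:6])[CH:7]=[CH2:8])C1`, and the 4-acetylphenyl member as `CC(=O)c1ccc(/[CH:2]=[CH:7]\[CH2:8][O:6][C:3]#[N:1])cc1>>CC(=O)c1ccc([C@H:2]([CH:7]=[CH2:8])[N:1]=[C:3]=[O:6])cc1`.

Taken from left to right as drawn, the one reaction is a [3,3]-sigmatropic rearrangement of an allylic cyanate or thiocyanate to an isocyanate or isothiocyanate and so is the other.

The cyclopentyl member and the 4-acetylphenyl member share one chain of six atoms, N1, C3, O6, C8, C7 and C2, and each has an allylic cyanate on the left-hand side and an isocyanate on the right-hand side. On the left-hand side, the methylene carbon C8 is bonded to O6, O6 carries the cyano group made up of C3 and N1, and C7-C2 is a double bond. On the right-hand side, N1, C3 and O6 form the isocyanate group, which is bonded through N1 to C2, and C7 and C8 form a vinyl group on C2. The right-hand side has the new bond N1-C2, and O6-C8 is gone. C3-O6 rises to a double bond, C8-C7 rises to a double bond, C7-C2 drops to a single bond, and the triple bond N1-C3 becomes a double bond. The one group that is changed is the group on C2: cyclopentyl in the cyclopentyl member, 4-acetylphenyl in the 4-acetylphenyl member. On each side of each reaction, this group sits directly on C2, an atom whose bonds change, and is attached through a ring carbon. In the 4-acetylphenyl member, the acetyl group stands at the ring position opposite that carbon, further off from the atoms whose bonds change.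

Lower means further towards the negative; at 1.0 kcal/mol or less apart, two reaction energies are too close to call; the structures of reactants and products were optimised once, in the gas phase, and both media use them; what is compared throughout is the electronic reaction energy at B3LYP-D3(BJ)/def2-SVP; right-hand side less left-hand side, taken between the reactant and the product, each at its lowest located minimum: that is either member's reaction energy.

In the gas phase the reaction energy of the cyclopentyl member is -30.2 kcal/mol and that of the 4-acetylphenyl member -27.4 kcal/mol: the cyclopentyl member is lower in reaction energy by 2.8 kcal/mol.

For the reaction energy in a conductor-like polarizable continuum model of toluene the calculation returns -28.6 kcal/mol for the cyclopentyl member and -25.9 kcal/mol for the 4-acetylphenyl member; the two differ by 2.7 kcal/mol, with the cyclopentyl member the lower.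

The difference, the 4-acetylphenyl member's reaction energy less the cyclopentyl member's, is itself a reaction energy: that of a formal exchange, the 4-acetylphenyl member's reaction run forwards and the cyclopentyl member's run backwards.

The step from the gas phase to the conductor-like model of toluene changes the reaction energy of the cyclopentyl member by +1.6 kcal/mol and that of the 4-acetylphenyl member by +1.5 kcal/mol: the difference goes from +2.8 kcal/mol to +2.7 kcal/mol, a change of 0.1 kcal/mol.

For this class the count runs over 205 pairs, which draw on 147 reactions: the median shift of a reaction energy is 1.5 kcal/mol in size, the median change of a difference 0.2 kcal/mol; eight in ten differences change by 0.5 kcal/mol or less; of 151 pairs with a lower member in the gas phase, that member is still the lower in the conductor-like model of toluene in 143, the other one in none, and the call is too close in 8; that count includes this pair.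

If the pair is a new one of this class, the difference in the gas phase is kept as the estimate in the conductor-like model of toluene, with 0.5 kcal/mol either way covering eight cases out of ten; of the 151 ranked pairs the ranking survives in 143; one reaction energy alone shifts by 1.5 kcal/mol in the median, at least double the 0.2 kcal/mol of a difference; the accuracy of the continuum model is not what these counts test.

For this pair the rule is off by 0.1 kcal/mol, a miss within the 0.5 kcal/mol that covers eight pairs in ten; the ranking is the same both times: the cyclopentyl member lies lower in the gas phase and in the conductor-like model of toluene.

How often such an estimate holds was counted on some computed cases of the class; for further cases it may hold less often.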